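A: In `O=[S@@:5](c1ccc(C(F)(F)F)cc1)[O:1][CH2:6][C:9](Cl)=[CH2:2]>>O=[S:5](c1ccc(C(F)(F)F)cc1)([CH2:2][C:9](Cl)=[CH2:6])=[O:1]`, C2-S5 has to form and C6-O1 has to break.

B: And the bonds that link those two sites?

A: C2-C9 drops to a single bond, C9-C6 rises to a double bond, and O1-S5 rises to a double bond.

B: What sits on these atoms?

A: C2 is the methylene end of the double bond to C9, and C6 is the methylene carbon bonded to O1. Chlorine sits on C9. S5 carries a second oxygen and a benzene ring with a trifluoromethyl group. In the product, C2 is the methylene carbon on sulfur and C6 is the methylene end of the new double bond.

B: So what are we looking at?

A: The step drawn here, read from left to right, is a [2,3] rearrangement of an allyl sulfinate to an allyl sulfone.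

B: S5 has to reach across to C2. What shape do the reacting atoms take on the way?

A: S5, O1, C6, C9 and C2 are the reacting atoms, and at the transition state they form a ring of five atoms.

B: How long are the two drawn bonds there?

A: The optimised saddle point has C2-S5 at 2.49 Å and C6-O1 at 2.02 Å at the transition state. Beside these stand C6-O1 at 1.42 Å at the reactant end of the path and C2-S5 at 1.84 Å at the product end of the path.

B: Does one bond run ahead of the other, and does the path pause anywhere?

A: For that question, charges are IAO charges and bond orders are Wiberg bond orders in the IAO basis, at B3LYP-D3(BJ)/def2-SVP. Along the path the bonds change in one stage. Along the path C6-O1 changes before C2-S5. C6-O1 has covered 60% of the way to its product bond order at the transition state, and C2-S5 has covered 33% of the way to its product bond order.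

B: Where between reactant and product does that put the saddle point?

A: The two forming and breaking bonds have made 46% of their change in bond order on average, and the calculation has a synchronicity of 0.71 at the transition state. This is a central transition state.

B: What about the carbon chain between the two sites?

A: The saddle point shows a bond order of 1.39 for C9-C6 at the transition state and a bond order of 1.47 for C2-C9.

B: As the bond to C6 stretches, does the oxygen take up charge, and what does the sulfur do?

A: On the oxygen, the computed values are O1 with a charge of -0.56 e at the reactant end of the path and O1 with a charge of -0.72 e at the transition state. On the sulfur, they are S5 with a charge of 1.24 e at the reactant end of the path and S5 with a charge of 1.46 e at the transition state.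

B: How high is the pass, then?

A: Energies are given in electronic energy at ωB97M-V/def2-TZVP//B3LYP-D3(BJ)/def2-SVP in the gas phase and a barrier is counted from the reactant at its lowest located minimum, unless something else is named. The climb comes out as a barrier of 37.4 kcal/mol at ωB97M-V/def2-TZVP//B3LYP-D3(BJ)/def2-SVP in the gas phase, in electronic energy, above the reactant at its lowest located minimum.

B: And where does the step end?

A: It closes with a -9.9 kcal/mol reaction energy at ωB97M-V/def2-TZVP//B3LYP-D3(BJ)/def2-SVP in the gas phase, in electronic energy, between the reactant and the product, each at its lowest located minimum.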